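Take the reaction as drawn, and start with the groups on and next to the atoms that change: `CO[C:7]1=[N:6][C@H:3](c2ccc([N+](=O)[O-])cc2)[CH2:4]1>>CO[C:7](/[N:6]=[CH:3]/c1ccc([N+](=O)[O-])cc1)=[CH2:4]`. The step drawn here, read from left to right, is a four-electron ring opening of a 1-azetine.

Look at the left-hand structure with me. You have a four-membered ring made of C3, C4, N6 and C7, with one double bond in it, C7-N6. What sits on C7? A methoxy group, joined through its oxygen, and C7 carries no hydrogen: its three neighbours are that oxygen, N6 and C4. What sits on C3? One hydrogen and a phenyl ring, and that phenyl ring carries a nitro group at its para position. Add N6 and C4 as the other two neighbours, and you see that C3 is a stereocentre as drawn. And C4? It is the ring's methylene, with two hydrogens, bonded to C3 on one side and to C7 on the other. N6 bears no substituent at all: its only neighbours are C7 and C3. Compare the two structures and you find the methoxy group and the nitro group unchanged.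

So which bonds change? Four of them, all in the ring. C4-C3 breaks. C4-C7 rises to a double bond. N6-C3 rises to a double bond. C7-N6 drops to a single bond. What do you have on the right? An open chain, with C4 as a terminal methylene end on C7, which keeps its methoxy group, and with C3 as the carbon of the new double bond to N6, bearing its hydrogen and its nitro-substituted phenyl ring.

Electronic energies in the gas phase, barriers from the reactant at its lowest located minimum; both levels on geometries from B3LYP-D3(BJ)/def2-SVP. This step's barrier reads 29.5 kcal/mol at B3LYP-D3(BJ)/def2-SVP and 28.5 kcal/mol at B3LYP-D3(BJ)/def2-TZVP, a move by -1.0 kcal/mol. The class's own record, 328 steps computed alike: a median move of -1.3 kcal/mol, eight of ten from -1.7 kcal/mol to -0.7 kcal/mol: this step lies inside that span. A next step of this class computed alike: its barrier at B3LYP-D3(BJ)/def2-SVP plus the class's median, give or take 0.6 kcal/mol, is what to expect at B3LYP-D3(BJ)/def2-TZVP: it held in eight of ten or more of these steps. Tried on this step: 28.2 kcal/mol expected, 28.5 kcal/mol found at B3LYP-D3(BJ)/def2-TZVP: off by 0.3 kcal/mol, inside the allowance.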